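A: The forecaster could see the drawn structures, the bonds that change, the level and the medium.

B: And what stayed hidden from it?

A: Every number of the calculation. The reaction as drawn is `c12ccoc1[c:6]([cH:7][c:5](c2)[C@H]1CC(=O)NC1)OC1CCCC1.[CH3:4]>>C1c2c([C:6]([C@H:7]([C:5]=1[C@@H]1CNC(C1)=O)[CH3:4])OC1CCCC1)occ2`.

B: What kind of step is that?

A: As drawn, the step is an addition of a small carbon radical to a carbon of a six-membered aromatic ring.

B: Read the structures for me.

A: C7 carries a hydrogen and sits between C5 and C6. C5 bears the five-membered ring with the amide, and C6 bears the cyclopentyloxy group. The bond C7-C4 forms. In the drawn product C7-C6 becomes a single bond, and C5-C7 becomes single.

B: What did the forecaster make of the methyl radical?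

A: The forecaster reasoned that it would be small, reactive and nearly neutral in polarity. It expected an exothermic step with an early transition state.

B: Where should the electronic cost lie?

A: The main cost should be the partial loss of the ring's aromatic character. That cost should be somewhat lower than in plain benzene because the fused furan would help share the spin. The forecaster thought the oxygen on C6 would steady the adjacent radical centre through its lone pair. It reasoned that the approach to C7 would be fairly open.

B: And the free energy?

A: Joining two species into one should cost much translational and rotational entropy. The forecaster concluded that entropy would dominate the barrier over bond reorganisation.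

B: What of the forming bond?

A: The forecaster expected C7-C4 to remain long at an early transition state.

B: So, to the calculation. On what footing do its energies stand?

A: For the energies, the measure is gas-phase free energy (298 K, 1 atm, Grimme's treatment of low modes), from the separate molecules. The neural network potential OrbMol v2 yielded both geometries and energies.

B: How high is the step?

A: The calculation arrives at an 18.0 kcal/mol barrier. The blind guess of 17.0 kcal/mol for the barrier lies 1.0 kcal/mol under the calculated value. The path began from one starting conformer.

B: And the balance between the two sides?

A: The step comes with a -6.9 kcal/mol reaction energy, between the separate, relaxed molecules of both sides.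

B: Now the ring bonds at C7.

A: The ring has C7-C6 at 1.39 Å at the start of the path and C5-C7 measuring 1.40 Å at the path's reactant end. Next come C7-C6 measuring 1.41 Å at the saddle and C5-C7 measuring 1.43 Å at the saddle. The same two bonds then show C7-C6 of length 1.50 Å at the path's end and C5-C7 measuring 1.51 Å at the product end.

B: And the new bond?

A: The new bond shows a C7-C4 length of 1.55 Å at the product end and C7-C4 measuring 2.19 Å at the saddle. The forecast of 2.28 Å for C7-C4 is 0.09 Å longer than the calculated value. The potential imitates ωB97M-V in def2-TZVPD. A fit to DFT on like steps raised the energy of the separated reactants by four tenths of a kcal/mol.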